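Student: How do I work through this step from the drawing alone: `C=C1[C@H](C)CCC[C@]1(C)CC[C@@]1(C)C=Cc2c(c(OC)cc(OC)[c:2]2[O-:6])O1.Fc1ccc([CH2:9][Br:4])cc1>>C=C1[C@H](C)CCC[C@]1(C)CC[C@@]1(C)C=Cc2c(c(OC)cc(OC)[c:2]2[O:6][CH2:9]c2ccc(F)cc2)O1.[Br-:4]`?

Tutor: Begin with the neighbours of the reacting atoms. O6 bears the negative charge and sits on C2, a carbon of the benzene ring in the substrate. Beside C2 stand two ring carbons: one carries a methoxy group, and the other carries one end of a carbon-carbon double bond. C9, in the fluorobenzyl bromide, is a methylene carbon. It bears Br4 and a benzene ring with fluorine in the para position. Now compare the two sides of the drawing: O6-C9 forms and C9-Br4 breaks, in the same step.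

The step is a displacement of halide from an alkyl halide by an aryloxide.

Set three structures side by side: the reactants, the saddle point and the products. What lengths do the two bonds have on the side where each is a complete bond? There we find C9-Br4 at 1.99 Å in the path's first minimum, and O6-C9 at 1.44 Å at the product end. And how long are they at the saddle point? The optimised structure shows O6-C9 measuring 2.09 Å and C9-Br4 at 2.43 Å at the saddle.

Lengths alone leave a question open: how much bonding does each contact carry there? One definition helps here: GFN2-xTB provided both the charges and the Wiberg bond orders. The saddle point shows an O6-C9 bond order of 0.28 at the saddle point and a C9-Br4 bond order of 0.48. O6 is also bonded to C2. What about C2-O6, drawn single on both sides? The same structure has a C2-O6 bond order of 1.32.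

Which partner gives charge, and which receives it? In the calculation, the substrate has given up charge at the saddle point, and the fluorobenzyl bromide has taken up charge at the saddle point.

How high is the climb to this saddle point?

The neural network potential OrbMol v2 yielded the energies and structures.

One convention applies: values are gas-phase free energy (298 K and 1 atm, Grimme's treatment of low modes), measured from the two partners' complex, unless said otherwise. The calculation gives this step a barrier of 9.8 kcal/mol. One starting conformer stands behind the barrier. The potential approximates ωB97M-V with def2-TZVPD.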